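Which bonds have to be made and which broken in the step `O=[C:3]=[CH:8]Cl.Clc1ccccc1[CH:2]=[O:9]>>O=[C:3]1[C@@H:8](Cl)[C@@H:2](c2ccccc2Cl)[O:9]1`, and what does the calculation give for it?

As drawn, from left to right, this step is a [2+2] cycloaddition of a ketene with a carbonyl compound to a beta-lactone.

Two bonds have to be made: C8-C2 joins the two reactants through carbon, and C3-O9 joins them through oxygen. No bond has to be broken outright. C8-C3 drops to a single bond, and C2-O9 drops to a single bond.

On the left stands `O=[C:3]=[CH:8]Cl`, a ketene in which C3 is the central carbon and C8 the terminal one. C8 carries one chlorine atom. Its partner `[O:9]=[CH:2]c1ccccc1Cl` is an aromatic aldehyde, with C2 as the aldehyde carbon and O9 as the aldehyde oxygen. The benzene ring of this aldehyde has a chlorine atom on the ring carbon next to the one that bears C2.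

On the right stands one molecule, `O=[C:3]1[O:9][C@H:2](c2ccccc2Cl)[C@@H:8]1Cl`, a beta-lactone. Its ring has four atoms. Going round it from the carbonyl carbon C3, one meets C8, then C2, then O9, which closes back on C3. The chlorine atom on C8 and the chlorophenyl group on C2 now stand on neighbouring ring atoms. Both C8 and C2 are stereocentres in the product, each drawn with a defined configuration.

Each reaction energy is the difference between the separate, relaxed molecules of the two sides: what the product side has, less what the reactant side has; the class is one in which two molecules become one; energies, geometries and harmonic frequencies alike come from B3LYP-D3(BJ)/def2-SVP, gas phase.

This step's reaction energy: -35.7 kcal/mol in electronic energy, -31.4 kcal/mol with zero-point energy; the correction is +4.3 kcal/mol.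

Every vibration keeps some energy even at absolute zero, its zero-point energy; where two molecules join, part of their translation and rotation turns into new vibrations, which add to the product side's zero-point energy.

Whatever the class, over 22,029 computed steps in which two molecules become one, the largest with 28 non-hydrogen atoms, the median of the corrections is +4.5 kcal/mol and four in five fall between +3.4 kcal/mol and +5.6 kcal/mol; a step of an unknown class can go by this: add 4.5 kcal/mol to its electronic reaction energy, give or take 1.1 kcal/mol. That margin comes from the classes counted, most of them cycloadditions, and holds less often outside them.

Within the class, over 383 counted steps, the correction has its median at +4.8 kcal/mol; +4.2 kcal/mol to +5.2 kcal/mol holds four of five; the step told here stands inside that range.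

The finer rule puts the reaction energy with zero-point energy of a further step of the class at its electronic reaction energy plus 4.8 kcal/mol, margin 0.6 kcal/mol, as far as that range reaches from the median; the margins told here describe the correction's spread, not the reaction energy's accuracy.

For this step the count of molecules alone leads to -31.2 kcal/mol, the calculation to -31.4 kcal/mol: a gap of 0.2 kcal/mol, inside the count's margin of 1.1 kcal/mol.

Worked with the class's median, -35.7 kcal/mol plus 4.8 kcal/mol comes to -30.9 kcal/mol, 0.5 kcal/mol from the computed -31.4 kcal/mol, inside the class's margin of 0.6 kcal/mol; on this step the rule by the count of molecules is the closer of the two.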